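Notes to self on this step: `CC(C)(O)C(C)(C)[C-:5]=[NH2+:3].[H][H]>>CC(C)(O)C(C)(C)[CH2:5][NH2:3]`.

First impression of the left side: the forecaster thought C5 was a singlet carbene carbon with a lone pair and an empty p orbital. It reasoned that the nitrogen lone pair would feed that empty orbital. On the right side C5 carries Ha and Hb, and N3 sits in a neutral amino group. The bonds C5-Ha and C5-Hb form, Ha-Hb breaks and C5-N3 drops to a single bond.

The forecaster pictured the sigma bond of Ha-Hb donating into the empty orbital of C5. It argued that the nitrogen donation would make C5 a reluctant electrophile. It thought the quaternary carbon on C5 would neither donate nor withdraw strongly. The forecaster expected a barrier clearly above that of an unstabilized alkyl carbene, but it expected one below that of a carbene flanked by two donor nitrogens. From these arguments it guessed a figure for that barrier. The forecaster reasoned that a reluctant C5 should shift the transition state toward product. It expected Ha-Hb to be noticeably stretched there, and it guessed a length for that bond and for C5-Ha. The forecaster concluded that the transition state would stand in the central region of the path.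

Now the calculation. Names for the rest of these notes: partner A is `CC(C)(O)C(C)(C)[C-:5]=[NH2+:3]`, which bears N3 and C5, and partner B is `[H][H]`, which bears Ha and Hb. A convention to fix before any energy: barriers are counted from the complex of the two partners; unless something else is named they are given in electronic energy, in the gas phase, at ωB97M-V/def2-TZVP//B3LYP-D3(BJ)/def2-SVP.

The frontier orbitals come in with the HOMO of partner A at -5.6 eV at B3LYP-D3(BJ)/def2-SVP and the LUMO of partner A at -0.4 eV at B3LYP-D3(BJ)/def2-SVP. On the other side stand the HOMO of partner B at -11.6 eV at B3LYP-D3(BJ)/def2-SVP and the LUMO of partner B at 1.9 eV at B3LYP-D3(BJ)/def2-SVP. Across the pair, the gap from the HOMO of partner B to the LUMO of partner A at B3LYP-D3(BJ)/def2-SVP, 11.2 eV, is larger than the gap from the HOMO of partner A to the LUMO of partner B at B3LYP-D3(BJ)/def2-SVP, 7.6 eV.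

Between the two ends of the step the calculation has a reaction energy in electronic energy between the minima at the two ends of the path at ωB97M-V/def2-TZVP//B3LYP-D3(BJ)/def2-SVP in the gas phase that comes to -61.0 kcal/mol. To get there the system must pass a barrier in electronic energy above the complex of the two partners at ωB97M-V/def2-TZVP//B3LYP-D3(BJ)/def2-SVP in the gas phase that comes to 27.2 kcal/mol. The blind forecast of 22.0 kcal/mol for the barrier in electronic energy above the complex of the two partners at ωB97M-V/def2-TZVP//B3LYP-D3(BJ)/def2-SVP in the gas phase came out 5.2 kcal/mol too low.

Geometry next, starting with the bond that breaks: the optimised structures have Ha-Hb measuring 0.77 Å at the reactant end of the path and Ha-Hb measuring 0.99 Å at the transition state. The forecast of 0.95 Å for Ha-Hb came out 0.04 Å too short, which counts as a hit. On the carbon side the path ends with C5-Ha measuring 1.10 Å at the product end of the path, and the saddle point has C5-Ha measuring 1.26 Å at the transition state. The forecast of 1.45 Å for C5-Ha came out 0.19 Å too long. The other new bond shows C5-Hb measuring 1.91 Å and C5-Hb measuring 1.11 Å at the product end of the path.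

A definition for what comes now: by bond order is meant the Wiberg bond order in the IAO basis, by charge the IAO charge, at B3LYP-D3(BJ)/def2-SVP. The hydrogens start with 0.02 e on Ha at the reactant end of the path and -0.04 e on Hb. At the saddle point they carry 0.13 e on Ha at the transition state and -0.15 e on Hb.

Bond orders at that same point give a C5-Ha bond order of 0.57 and a C5-Hb bond order of 0.44. The remaining two bonds show an Ha-Hb bond order of 0.38 and a C5-N3 bond order of 1.37. Counted as progress, C5-Ha stands at 59% of its change in bond order, while C5-Hb stands at 45% of its change in bond order. For the bond that breaks, Ha-Hb stands at 61% of its change in bond order. On average the three forming and breaking bonds stand at 55% of their change in bond order.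

Position along the path: the blind forecast that the transition state would be central holds: the saddle point is central.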